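`C/[CH:2]=[CH:7]\N.C=[CH:5][N:3](C)C`

The two reactions share one reactant, `C=[CH:5][N:3](C)C`, whose nitrogen N3 carries two methyl groups and is bonded to the vinyl carbon C5. The other reactant has a double bond between C2 and C7, with an amino group on C7. In the methyl member it is `C/[CH:2]=[CH:7]\N`; in the hydroxy member it is `N/[CH:7]=[CH:2]\O`. The one change sits on C2, an atom that takes up a new bond. Written with labels, the methyl member is `C/[CH:2]=[CH:7]\N.C=[CH:5][N:3](C)C>>C=[CH:5][CH:2](C)[CH:7](N)[N:3](C)C`. In both members C5-C2 forms, N3-C7 forms and N3-C5 breaks. The amine nitrogen thereby exchanges one carbon for another, and the reacting atoms form a ring of four atoms at the transition state.

From the structures alone, the forecaster reasoned that a hydroxy group on C2 would feed lone-pair density into the double bond of its reactant. It reasoned that this would reduce the cost of making the new carbon-carbon bond. It also expected the hydroxy group to steady any positive character at C2 while N3 is only partly attached to C7. The forecaster thought that the hydroxy hydrogen could turn toward N3 and draw the two reactants together. The methyl group was expected to offer only weak donation. The forecaster therefore expected the hydroxy member to have the lower barrier.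

A word on conventions comes before any value: energies are given in electronic energy at B3LYP-D3/TZVP in the gas phase, unless something else is named, and a barrier is counted from the separate reactants, each as the data set optimised it on its own. The energies are the RGD1 data set's own, at B3LYP-D3/TZVP; the set assigned each saddle point to its reaction with a trained classifier and reports no path followed from any of them at a DFT level; bond orders and charges are ours, at B3LYP-D3(BJ)/def2-SVP on the data set's geometries. As to which member lies below the other, the blind forecast that the hydroxy member would have the lower barrier holds: the barrier in electronic energy at B3LYP-D3/TZVP in the gas phase (above the separate reactants, each as the data set optimised it on its own) for the methyl member, 57.1 kcal/mol, is higher than that for the hydroxy member, 50.0 kcal/mol. On the size of the difference, the blind forecast of 3.0 kcal/mol for the gap by which the hydroxy member would lie below the other, both barriers taken in electronic energy at B3LYP-D3/TZVP in the gas phase (above the separate reactants, each as the data set optimised it on its own), came out 4.1 kcal/mol too small. Set side by side in the calculation, the barrier in electronic energy at B3LYP-D3/TZVP in the gas phase (above the separate reactants, each as the data set optimised it on its own) of the hydroxy member lies 7.1 kcal/mol below that of the methyl member.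

The substituent stands on C2. The bond to ask about next is C5-C2. For what follows, bond orders are Wiberg bond orders in the IAO basis, at B3LYP-D3(BJ)/def2-SVP on the data set's geometries. For this bond, the share of its change in bond order that C5-C2 has made at the transition state of the hydroxy member, 87%, is larger than that at the transition state of the methyl member, 79%. In length, C5-C2 at the transition state of the methyl member, 1.64 Å, is longer than that bond at the transition state of the hydroxy member, 1.57 Å.

C2 is bonded to C7, the carbon that receives the nitrogen. For N3-C7 the computed shares are these: the share of its change in bond order that N3-C7 has made at the transition state of the hydroxy member, 33%, is smaller than that at the transition state of the methyl member, 39%. Within each member, at the transition state of the methyl member, N3-C7 is less advanced than C5-C2, and at the transition state of the hydroxy member, C5-C2 is further along than N3-C7.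

The breaking bond N3-C5 remains. Here the share of its change in bond order that N3-C5 has made at the transition state of the methyl member, 30%, is smaller than that at the transition state of the hydroxy member, 36%, and N3-C5 at the transition state of the hydroxy member, 1.61 Å, is longer than that bond at the transition state of the methyl member, 1.57 Å. Within the hydroxy member, at the transition state of the hydroxy member, N3-C5 and N3-C7 are about equally far along. As a whole, the transition state is central in both members.

On the product side, the reaction energy in electronic energy at B3LYP-D3/TZVP in the gas phase (between the molecules of the two sides, each as the data set optimised it on its own) for the hydroxy member, -13.2 kcal/mol, is lower than that for the methyl member, -11.7 kcal/mol.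

How does the N3-C7 distance at the transition state go with the barrier in this pair? In this pair the lower barrier in electronic energy at B3LYP-D3/TZVP in the gas phase goes with the longer N3-C7 distance at the transition state.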